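Two bonds have to form when the diazo ester `CC(C)(C)OC(=O)[CH:8]=[N+:5]=[N-:6]` meets chloroacetylene `Cl[C:7]#[CH:4]`: one from the diazo carbon C8 to a carbon of the alkyne, and one from the terminal nitrogen N6 to the other carbon of the alkyne. No bond has to break outright. C8-N5 drops to a single bond, C4-C7 drops to a double bond, and N5 stays bonded to both of its neighbours. The alkyne has two different ends: C7 carries the chlorine and C4 carries the hydrogen. Two pairings are therefore open.

On the substituted carbon at nitrogen path, C8 bonds to C4 and N6 bonds to C7: `CC(C)(C)OC(=O)[CH:8]=[N+:5]=[N-:6].Cl[C:7]#[CH:4]>>CC(C)(C)OC(=O)[C@H:8]1[N:5]=[N:6][C:7](Cl)=[CH:4]1`. The carbon with the chlorine ends up bonded to a ring nitrogen, in `CC(C)(C)OC(=O)[C@@H:8]1[CH:4]=[C:7](Cl)[N:6]=[N:5]1`. On the substituted carbon at carbon path, C8 bonds to C7 and N6 bonds to C4: `CC(C)(C)OC(=O)[CH:8]=[N+:5]=[N-:6].Cl[C:7]#[CH:4]>>CC(C)(C)OC(=O)[C@H:8]1[N:5]=[N:6][CH:4]=[C:7]1Cl`. Here the carbon with the chlorine ends up bonded to the ring carbon that holds the ester group, in `CC(C)(C)OC(=O)[C@H:8]1[N:5]=[N:6][CH:4]=[C:7]1Cl`. Each product holds a ring of five atoms, made up of C8, N5, N6 and the two alkyne carbons, and the tert-butyl ester group stays on C8, outside the ring.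

The fork raises several questions. How long are the new bonds at each transition state, and how far has each structure come from the separated molecules? How high is each barrier? Do the two products differ in energy? What charges do the alkyne carbons carry at each transition state?

Each path is one reaction step, and at its transition state the reacting atoms form a ring of five atoms, with the ester carbonyl group s-trans to the C8-N5 bond. By bond order is meant the Wiberg bond order in the IAO basis, by charge the IAO charge, at B3LYP-D3(BJ)/def2-SVP. The optimised saddle point of the substituted carbon at nitrogen path shows lengths of 2.23 Å for C8-C4 and 2.30 Å for N6-C7 at the transition state of the substituted carbon at nitrogen path. With the alkyne turned the other way round, the structure has lengths of 2.25 Å for C8-C7 and 2.27 Å for N6-C4 at the transition state of the substituted carbon at carbon path. How far along are these two structures on the way to their products? In the calculation, the transition state is early in both paths.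

Now for the heights of the two saddle points: barriers are counted from the separated molecules; unless something else is named they are given in electronic energy, in the gas phase, at ωB97M-V/def2-TZVP//B3LYP-D3(BJ)/def2-SVP. The computed values are these: the barrier in electronic energy above the separated molecules at ωB97M-V/def2-TZVP//B3LYP-D3(BJ)/def2-SVP in the gas phase on the substituted carbon at carbon path, 19.3 kcal/mol, and that on the substituted carbon at nitrogen path, 18.7 kcal/mol, are about the same. As a gap, the barrier in electronic energy above the separated molecules at ωB97M-V/def2-TZVP//B3LYP-D3(BJ)/def2-SVP in the gas phase of the substituted carbon at nitrogen path and that of the substituted carbon at carbon path lie 0.6 kcal/mol apart, which counts as about the same. Does that gap allow a verdict between the two pairings? The substituted carbon at nitrogen path and the substituted carbon at carbon path lie too close to name a winner.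

The two ring products can be set side by side in the same way. The reaction energy in electronic energy between the separate, relaxed molecules of the two sides at ωB97M-V/def2-TZVP//B3LYP-D3(BJ)/def2-SVP in the gas phase on the substituted carbon at carbon path, -53.0 kcal/mol, and that on the substituted carbon at nitrogen path, -53.5 kcal/mol, are about the same.

Attention then turns to the charges at the saddle points, beginning with the diazo atoms that take up the alkyne. For these, the two paths are about the same in the charge on C8 and the charge on N6, all at the transition state. The alkyne carbons remain. Where C8 bonds to C4 and N6 bonds to C7, the saddle point carries a charge of -0.24 e on C4 at the transition state of the substituted carbon at nitrogen path and a charge of -0.14 e on C7. Where C8 bonds to C7 and N6 bonds to C4, the saddle point carries a charge of -0.25 e on C4 at the transition state of the substituted carbon at carbon path and a charge of -0.12 e on C7.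

The same two saddle points can be read once again with the energies of the geometry optimisation itself: the barrier in electronic energy above the separated molecules at B3LYP-D3(BJ)/def2-SVP in the gas phase on the substituted carbon at carbon path, 15.2 kcal/mol, and that on the substituted carbon at nitrogen path, 15.3 kcal/mol, are about the same.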